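Which bonds have to be made and broken in `CS[C:2](=[S:5])[O:7][c:9]1ccc(-c2cccc(F)c2)cc1>>CS[C:2]([S:5][c:9]1ccc(-c2cccc(F)c2)cc1)=[O:7]`? As drawn, from left to right, this step is a 1,3 shift of an aryl group from oxygen to sulfur in O-aryl thiono compounds. C9-S5 forms and C9-O7 breaks.

How are the reacting atoms joined in the reactant? In `CS[C:2](=[S:5])[O:7][c:9]1ccc(-c2cccc(F)c2)cc1`, C2 is a carbon with three neighbours, all of them heteroatoms: S5 by a double bond, O7 by a single bond, and the sulfur of a methylthio group by a single bond. O7 is a bridge between C2 and C9, and S5 is a terminal atom, bonded to C2 alone. Read along the molecule, the reacting atoms make a chain of four, C9, O7, C2 and S5, and the new bond joins the two ends of that chain.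

What does C9 bear? C9 is a carbon of a six-membered aromatic ring and carries no hydrogen; its two ring neighbours each carry one. Opposite C9 in that ring stands a second aryl ring, joined by a single carbon-carbon bond. This second ring bears one fluorine, meta to the link between the two rings.

What has to happen at C2? The drawing of the product asks for a change there too: O7-C2 rises to a double bond and C2-S5 drops to a single bond.

What is new in the product? In `CS[C:2](=[O:7])[S:5][c:9]1ccc(-c2cccc(F)c2)cc1`, S5 is the bridge, bonded to C2 and C9, and O7 is the terminal atom, double-bonded to C2, which is now a carbonyl carbon bearing two sulfur atoms.

B3LYP-D3(BJ)/def2-SVP for energies, geometries and harmonic frequencies alike, an ideal gas at 298.15 K and 1 atm; in this class one molecule passes through the saddle point, and barriers count from the reactant at its lowest located minimum. To the electronic barrier are added the changes in zero-point energy and thermal enthalpy and the entropy term, which is minus the temperature times the change in entropy. In electronic energy the barrier is 40.0 kcal/mol, in free energy 39.6 kcal/mol: this step's correction comes to -0.4 kcal/mol. 253 steps of the class are counted: their median correction is -1.1 kcal/mol, and four of five run from -1.8 kcal/mol to -0.4 kcal/mol; this step's correction lies at the upper end of that range. The electronic barrier of a further step, lowered by 1.1 kcal/mol, estimates the barrier in free energy; the margin, 0.7 kcal/mol, was enough for at least four in five counted steps. 40.0 kcal/mol less 1.1 kcal/mol leaves 38.9 kcal/mol; computed: 39.6 kcal/mol; the gap, 0.7 kcal/mol, lies inside the margin.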